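Start with the groups on the reacting atoms, as you can read them off the reaction as drawn: `[BH3-:4][NH3+:3].C[C@H](c1ccc(Br)cc1)[CH:6]=[O:5]>>[BH2:4][NH2:3].C[C@H](c1ccc(Br)cc1)[CH2:6][OH:5]`. The step drawn here, read from left to right, is a transfer of two hydrogens from an amine borane to a carbonyl group.

What does each molecule bring? The amine borane, `[BH3-:4][NH3+:3]`, is a single boron-nitrogen unit: B4 is bonded to N3, and each of these two atoms carries three hydrogens. Of those six hydrogens, two take part in the reaction, H4 on B4 and H3 on N3. As drawn, B4 has a formal minus charge and N3 a formal plus charge.

The other molecule, `C[C@@H]([CH:6]=[O:5])c1ccc(Br)cc1`, is an aldehyde. Its carbonyl carbon C6 carries one hydrogen and a double bond to O5, and its remaining bond goes to a neighbouring carbon. That neighbour is a stereocentre, with a methyl group, a hydrogen and a para-bromophenyl ring on it. The ring has six carbons, with the bromine opposite the point of attachment. These groups take no part in the bond changes, and the stereocentre is drawn with the same configuration on both sides.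

Which bonds change? Two bonds break: H3-N3 and B4-H4. Two bonds form: H3-O5 and H4-C6. So H3 passes from N3 to O5, and H4 passes from B4 to C6, in the same step. C6-O5 drops to a single bond.

What is new at the end? C6 now bears two hydrogens, the former H4 among them, and O5 bears the former H3, which gives the alcohol `C[C@@H](CO)c1ccc(Br)cc1`. B4 and N3 stay joined in `BN`, each now bearing two hydrogens, and neither carries a formal charge as drawn.

Electronic energies in the gas phase, barriers from the complex of the two partners; both levels on geometries from B3LYP-D3(BJ)/def2-SVP. From the separated molecules this step's barrier at B3LYP-D3(BJ)/def2-SVP reads -4.5 kcal/mol: the minus sign means that the saddle point lies below them; they first bind to a complex 13.4 kcal/mol below them, and from that complex the barriers here are counted. Keep basis-set superposition in mind: with a double-zeta basis, partners that sit close use each other's basis functions, so the complex and the saddle point both come out a few kcal/mol too low relative to the separated molecules. +1.6 kcal/mol: by so much this step's barrier moves from B3LYP-D3(BJ)/def2-SVP, 8.9 kcal/mol, to B3LYP-D3(BJ)/def2-TZVP, 10.5 kcal/mol. Its class, 155 steps computed alike, has a median of +1.4 kcal/mol for that change, with eight of ten from +0.7 kcal/mol to +1.9 kcal/mol: this step lies inside that span. For a next step of this class computed alike: add the class's median to the barrier at B3LYP-D3(BJ)/def2-SVP and allow for 0.7 kcal/mol: in eight of ten or more of these steps the sum lay that near the barrier at B3LYP-D3(BJ)/def2-TZVP. On this step itself 8.9 kcal/mol with the median added gives 10.3 kcal/mol, 0.2 kcal/mol from the 10.5 kcal/mol at B3LYP-D3(BJ)/def2-TZVP: within that allowance; taken as it is, the barrier at B3LYP-D3(BJ)/def2-SVP misses that at B3LYP-D3(BJ)/def2-TZVP by 1.6 kcal/mol; this step is one of the 155 steps counted.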